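Take one pair of starting molecules and ask how many ways they can join. Here there are two, and they differ in one point: which alkyne carbon goes where.

The first molecule is `CC(=O)Oc1cccc([C:3]#[N+:6][S-:5])c1`. C3 hangs on a benzene ring that also carries the ester group, and a triple bond runs from C3 to N6. N6 bears a formal positive charge, and S5, at the end of the chain, a formal negative charge. The second molecule is `Cl[C:8]#[CH:4]`, a small alkyne with chlorine on C8 and hydrogen on C4. What can you read off at once? The chain offers two ends, C3 and S5, and the alkyne offers two carbons, and that allows two pairings.

On the substituted carbon at sulfur path the reaction runs `CC(=O)Oc1cccc([C:3]#[N+:6][S-:5])c1.Cl[C:8]#[CH:4]>>CC(=O)Oc1cccc(-[c:3]2[n:6][s:5][c:8](Cl)[cH:4]2)c1`: C3-C4 forms and S5-C8 forms, with the chlorine-bearing carbon tied to sulfur. On the substituted carbon at carbon path it runs `CC(=O)Oc1cccc([C:3]#[N+:6][S-:5])c1.Cl[C:8]#[CH:4]>>CC(=O)Oc1cccc(-[c:3]2[n:6][s:5][cH:4][c:8]2Cl)c1`: C3-C8 forms and S5-C4 forms, with the chlorine-bearing carbon tied to C3. Each drawn product has a five-membered ring: `CC(=O)Oc1cccc(-c2cc(Cl)sn2)c1` and `CC(=O)Oc1cccc(-c2nscc2Cl)c1`.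

What is open? Do the two new bonds grow in step at each transition state, or does one run ahead? How far have they come there? How high is each barrier? And do the two paths differ at all on these questions?

One definition before you look at any bond: by bond order is meant the Wiberg bond order in the IAO basis, at B3LYP-D3(BJ)/def2-SVP. As drawn, C3-N6 and C4-C8 are triple bonds in the reactants, and on both paths they go down in bond order. Now follow the two new bonds on the substituted carbon at sulfur path. C3-C4 has covered 18% of the way to its product bond order at the transition state of the substituted carbon at sulfur path, and S5-C8 has covered 18% of the way to its product bond order. Has one of them come further? At the transition state of the substituted carbon at sulfur path, C3-C4 and S5-C8 are about equally far along. The calculation assigns this saddle point a synchronicity of 0.98 at the transition state of the substituted carbon at sulfur path.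

Turn to the substituted carbon at carbon path and ask the questions again, with the alkyne carbons swapped. C3-C8 has covered 18% of the way to its product bond order at the transition state of the substituted carbon at carbon path, and S5-C4 has covered 20% of the way to its product bond order. Is either bond out in front here? At the transition state of the substituted carbon at carbon path, S5-C4 and C3-C8 are about equally far along. This saddle point comes with a synchronicity of 0.93 at the transition state of the substituted carbon at carbon path.

How high do the two saddle points stand? Energies enter now, and you need their convention: barriers are counted from the separated molecules; unless something else is named they are given in electronic energy, in the gas phase, at ωB97M-V/def2-TZVP//B3LYP-D3(BJ)/def2-SVP. Set the two paths side by side: the barrier in electronic energy above the separated molecules at ωB97M-V/def2-TZVP//B3LYP-D3(BJ)/def2-SVP in the gas phase on the substituted carbon at carbon path, 11.7 kcal/mol, and that on the substituted carbon at sulfur path, 11.4 kcal/mol, are about the same. As a single gap, the barrier in electronic energy above the separated molecules at ωB97M-V/def2-TZVP//B3LYP-D3(BJ)/def2-SVP in the gas phase of the substituted carbon at sulfur path and that of the substituted carbon at carbon path lie 0.3 kcal/mol apart, which counts as about the same.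

Which path, then? The substituted carbon at sulfur path and the substituted carbon at carbon path lie too close to name a winner.

What about the saddle points themselves: how do they compare in the progress of the bonds? The mean share of their change in bond order that the two forming bonds have made at the transition state of the substituted carbon at carbon path, 19%, and that at the transition state of the substituted carbon at sulfur path, 18%, are about the same. And where do they stand along the way from reactants to products? The transition state is early in both paths. What of the two products? The reaction energy in electronic energy between the separate, relaxed molecules of the two sides at ωB97M-V/def2-TZVP//B3LYP-D3(BJ)/def2-SVP in the gas phase on the substituted carbon at carbon path, -91.1 kcal/mol, and that on the substituted carbon at sulfur path, -90.5 kcal/mol, are about the same.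

One more comparison for you to weigh, from the method that supplied the geometries: the barrier in electronic energy above the separated molecules at B3LYP-D3(BJ)/def2-SVP in the gas phase on the substituted carbon at carbon path, 8.0 kcal/mol, and that on the substituted carbon at sulfur path, 7.5 kcal/mol, are about the same.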